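`C[N:3]1[C:9](=[O:5])[C:10](=[O:2])[CH:1]=[C:4]1c1cccc(C(F)(F)F)c1`

Student: We have one saddle point for this step, so how much does its barrier differ from one level of theory to another?

Tutor: Start with the reactant as drawn, a five-membered ring. N3 carries a methyl group and sits between two ring carbons, C9 and C4. C9 is a carbonyl carbon bearing O5, and its other ring neighbour is C10, a second carbonyl carbon, bearing O2. C4 carries a phenyl ring with a trifluoromethyl group on it, and C1, with its one hydrogen, links C4 to C10. So the two carbonyl carbons stand side by side, and one of them is also bonded to the ring nitrogen.

Here is the step as drawn: `C[N:3]1[C:9](=[O:5])[C:10](=[O:2])[CH:1]=[C:4]1c1cccc(C(F)(F)F)c1>>C/[N:3]=[C:4](\c1cccc(C(F)(F)F)c1)[CH:1]=[C:10]=[O:2].[C-:9]#[O+:5]`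

As drawn, from left to right, this step is a loss of carbon monoxide from a pyrrole-2,3-dione to an imidoylketene.

Two bonds break, N3-C9 and C9-C10, and C9 leaves with O5 as carbon monoxide, in which C9-O5 rises to a triple bond. In the open chain that remains, N3-C4 rises to a double bond, C10-C1 rises to a double bond, and C1-C4 drops to a single bond.

The saddle point and the minima on both sides were optimised at B3LYP-D3(BJ)/def2-SVP, and every other level is a single point on those geometries. The level is B3LYP-D3(BJ)/def2-SVP in the gas phase and the energies are given in electronic energy, unless something else is named; a barrier is counted from the minimum at the reactant end of the path.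

That leaves three questions. What does going from the geometry's own level to each of the other two do to the barrier? How high is the barrier at each level? And how far apart in energy are the two ends of the path?

Take the shifts now, one level at a time. In electronic energy in the gas phase, the change from B3LYP-D3(BJ)/def2-SVP to B3LYP/6-31G(d)//B3LYP-D3(BJ)/def2-SVP lowers the barrier, counted from the minimum at the reactant end of the path, by 1.9 kcal/mol. Turning to the other single-point level, in electronic energy in the gas phase, the change from B3LYP-D3(BJ)/def2-SVP to B3LYP-D3(BJ)/def2-TZVP//B3LYP-D3(BJ)/def2-SVP lowers the barrier, counted from the minimum at the reactant end of the path, by 4.7 kcal/mol.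

For the barriers themselves, on the geometries optimised at B3LYP-D3(BJ)/def2-SVP, the saddle point's and those of the minima on both sides, the barrier in electronic energy above the minimum at the reactant end of the path in the gas phase comes to 45.0 kcal/mol at B3LYP-D3(BJ)/def2-SVP, 43.0 kcal/mol at B3LYP/6-31G(d) and 40.2 kcal/mol at B3LYP-D3(BJ)/def2-TZVP.

The last question sets the ring against the open chain and carbon monoxide. These two ends of the step are separated by a reaction energy in electronic energy between the minima at the two ends of the path at B3LYP-D3(BJ)/def2-SVP in the gas phase that comes to 37.5 kcal/mol. For the second level, the calculation has a reaction energy in electronic energy between the minima at the two ends of the path at B3LYP/6-31G(d)//B3LYP-D3(BJ)/def2-SVP in the gas phase that comes to 34.3 kcal/mol. The third level brings a reaction energy in electronic energy between the minima at the two ends of the path at B3LYP-D3(BJ)/def2-TZVP//B3LYP-D3(BJ)/def2-SVP in the gas phase that comes to 30.0 kcal/mol.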